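The bonds change in a ring of five reacting atoms at the saddle point of `COC[N:7]=[N+:4]=[N-:2].C[C:3]#[C:8]Br>>COC[n:7]1[n:4][n:2][c:3](C)[c:8]1Br`: N7, N4, N2, C3 and C8. Each of the five bonds that change joins two neighbours in that ring. As drawn, from left to right, this step is a 1,3-dipolar cycloaddition of an azide to an alkyne.

The azide is methoxymethyl azide. Its three nitrogen atoms stand in a chain, N7, N4, N2, joined by the two drawn double bonds N7-N4 and N4-N2. N4 carries a formal positive charge and the terminal N2 a formal negative charge, while N7 carries none. N7 is the substituted end of the chain: it bears a methylene carbon, and that carbon bears the oxygen of a methoxy group. The alkyne has three carbon atoms in a row and one bromine atom. Its triple bond is C8-C3. C3 bears a methyl group and C8 bears the bromine atom, so neither alkyne carbon has a hydrogen atom.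

Two bonds form, N7-C8 and N2-C3, and no bond breaks. The ends of the nitrogen chain thus meet the two alkyne carbons: the substituted nitrogen N7 meets the bromine-bearing carbon C8, and the terminal nitrogen N2 meets the methyl-bearing carbon C3. The central nitrogen N4 takes up no new bond. The three remaining changes are changes of order, all downward, in N7-N4, N4-N2 and C8-C3: the two drawn double bonds of the azide and the drawn triple bond of the alkyne each become ring bonds of the product.

The product is a triazole, a new ring of five atoms in which the two formal charges of the azide are gone. N7 now bears the methoxymethyl group, C8 the bromine atom and C3 the methyl group, while N4 and N2 bear no substituent.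

Counted from the separated molecules; in this class two molecules meet at the saddle point; all at B3LYP-D3(BJ)/def2-SVP, geometries and harmonic frequencies too, as ideal gases at 298.15 K and 1 atm each. A Gibbs free energy of activation adds to the electronic barrier the changes in zero-point energy, thermal enthalpy and, times minus the temperature, entropy. In electronic energy 14.3 kcal/mol, in free energy 26.6 kcal/mol: this reaction's correction comes to +12.3 kcal/mol. Two molecules become one unit at the saddle point, so free motion turns into vibration: the entropy term alone comes to +12.1 kcal/mol. 132 reactions counted for the class: a median correction of +12.4 kcal/mol, four in five between +11.5 kcal/mol and +14.1 kcal/mol; here it lies inside that range. What to try on a further reaction of the class: add 12.4 kcal/mol, allow a margin of 1.7 kcal/mol; at least four cases in five stayed inside that. Here: 14.3 kcal/mol plus 12.4 kcal/mol makes 26.7 kcal/mol, against 26.6 kcal/mol computed: 0.1 kcal/mol apart, inside the margin.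

How often such an estimate holds was counted on some computed cases of the class; for further cases it may hold less often.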